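`C[C@H:7](CC(N)=O)[OH:3]`

A ring of four atoms, C7, O3, H3 and H7, is the place of bond change at the saddle point of `C[C@H:7](CC(N)=O)[OH:3]>>C[C:7](CC(N)=O)=[O:3].[H][H]`. The class of this step gathers steps that start from one molecule, drawn from two public data sets and recomputed at one level, in each of which, as here, a hydrogen-hydrogen bond forms, a carbon-hydrogen bond breaks, a hydrogen-oxygen bond breaks and a carbon-oxygen single bond becomes a double bond. For the class it counts which bonds change and which of them share an atom, nothing else in the molecule; no member has more than 9 non-hydrogen atoms. The reactant, `C[C@@H:7]([OH:3])CC(N)=O`, is a secondary alcohol whose carbon chain ends in a primary amide. Its carbinol carbon C7 is a stereocentre and bears four groups: a methyl group, a methylene group, the hydrogen H7 and the oxygen O3. The methylene group joins C7 to the carbonyl carbon of the amide, and this places the amide group one carbon atom from the reacting atoms. O3 bears the hydroxyl hydrogen H3 and is joined to C7 by a single bond. H7 and H3 therefore stand on adjacent heavy atoms, and the ring of the saddle point holds these two heavy atoms and these two hydrogens. In this step C7-H7 breaks, O3-H3 breaks, H7-H3 forms and C7-O3 rises to a double bond. Both hydrogens of the new molecule come from the reactant, H7 from carbon and H3 from oxygen. One molecule gives two: dihydrogen, `[H][H]`, and the ketone `C[C:7](=[O:3])CC(N)=O`, in which C7 is a carbonyl carbon with the methyl and methylene groups as its two carbon neighbours, O3 bears no hydrogen, and the stereocentre of the reactant is gone. B3LYP-D3(BJ)/def2-SVP for energies, geometries and harmonic frequencies alike, an ideal gas at 298.15 K and 1 atm; in this class one molecule passes through the saddle point, and barriers count from the minimum at the reactant end of the path. A free energy of activation holds more than the electronic barrier: the changes in zero-point energy and thermal enthalpy, and the entropy change times minus the temperature. -5.5 kcal/mol: that is the correction of this step, whose barrier is 83.0 kcal/mol in electronic energy and 77.5 kcal/mol in free energy. The class is counted over 102 steps: their median correction is -5.9 kcal/mol, and four in five of them fall between -6.9 kcal/mol and -5.4 kcal/mol; the step told here lies inside that range. The rule to carry over: electronic barrier less 5.9 kcal/mol gives the barrier in free energy, within 1.0 kcal/mol for at least four in five counted steps. What the median correction gives here, 77.1 kcal/mol, misses the computed 77.5 kcal/mol by 0.4 kcal/mol: inside the margin.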